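Which bonds change when these two molecules react, and how large is the barrier of the step?

In `C1CCC([C:1]([CH:3]=[C:8]=[O:9])=[O:6])C1.C[C:10](C(F)(F)F)=[O:5]>>C[C@:10]1(C(F)(F)F)[O:6][C:1](C2CCCC2)=[CH:3][C:8](=[O:9])[O:5]1`, a cyclopentyl ring sits on C1, the carbonyl carbon that carries O6, and a methyl and a trifluoromethyl group sit on C10, the carbonyl carbon of the other molecule, which carries O5.

The step drawn here, read from left to right, is a [4+2] cycloaddition of an alpha-oxoketene with a carbonyl compound to a 1,3-dioxin-4-one.

The oxoketene `[O:9]=[C:8]=[CH:3][C:1](=[O:6])C1CCCC1` is a short chain of cumulated and conjugated links: C1 is double-bonded to O6 and single-bonded to C3, C3 carries one hydrogen and is double-bonded to C8, and C8 is double-bonded to O9. The ketone `C[C:10](=[O:5])C(F)(F)F` brings its double bond between C10 and O5.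

Two bonds form, and both join the two molecules: O6-C10 is a new bond, and C8-O5 is a new bond. No bond breaks as drawn, and no atom leaves. The hydrogen stays on C3.

Within the oxoketene, C1-C3 rises to a double bond, while O6-C1 drops to a single bond and C3-C8 drops to a single bond. Within the ketone, C10-O5 drops to a single bond. O9 stands on C8 as a carbonyl oxygen in both drawings.

The product `C[C@@:10]1(C(F)(F)F)[O:5][C:8](=[O:9])[CH:3]=[C:1](C2CCCC2)[O:6]1` has one new six-membered ring, made of two oxygens and four carbons. C10 now bears O5 and O6 beside its methyl and trifluoromethyl groups, and C1 bears the cyclopentyl ring and O6.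

The geometries come from B3LYP-D3(BJ)/def2-SVP; the barriers, electronic energies in the gas phase, count from the complex of the two partners.

The two molecules first bind to a complex that lies 6.0 kcal/mol below them at M06-2X/def2-TZVP; from the separated molecules the saddle point stands at 4.3 kcal/mol: the barriers here count from the complex, where the climb starts.

Between M06-2X/def2-TZVP and ωB97M-V/def2-TZVP this step's barrier moves by -1.5 kcal/mol: from 10.3 kcal/mol to 8.8 kcal/mol.

Over 248 steps of the class, computed alike, that change has a median of -1.1 kcal/mol; its middle eight tenths run from -1.5 kcal/mol to -0.7 kcal/mol: this step lies at the lower edge of that span.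

For a next step of this class computed alike: add the class's median to the barrier at M06-2X/def2-TZVP and allow for 0.4 kcal/mol: in eight of ten or more of these steps the sum lay that near the barrier at ωB97M-V/def2-TZVP.

This step's own sum, 9.2 kcal/mol, misses its barrier at ωB97M-V/def2-TZVP by 0.4 kcal/mol: within the allowance; with nothing added the two barriers lie 1.5 kcal/mol apart; this step is itself among the 248 steps counted.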